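In the reactant `O=[CH:8][CH2:1][CH2:7]/[CH:2]=N\O` a chain of four carbon atoms joins two unsaturated ends. C8 is the carbon of an aldehyde group and carries the carbonyl oxygen; C2 is the carbon of an oxime group and is doubly bonded to a nitrogen that bears a hydroxyl group. Between them stand the two methylene carbons C1 and C7, with C1 attached to C8 and C7 attached to C2. The products are `[CH2:1]=[CH2:7]`, made of C1 and C7, and `O=[CH:8]/[CH:2]=N\O`, in which the two end carbons are directly linked. As drawn, C8-C2 forms, C1-C8 breaks and C7-C2 breaks, while C1-C7 rises to a double bond. The reacting atoms C8, C1, C7 and C2 form a ring of four atoms at the transition state.

From the structures alone, the forecaster reasoned that a thermal four-centre exchange of this kind has no favourable orbital pathway when all bonds change at once, so the barrier should be very high. The forecaster argued that stretching the bond next to the aldehyde would place radical character on C8, which the carbonyl oxygen could share. It reasoned that the bond next to the oxime carbon would be gripped more firmly. The forecaster therefore expected C1-C8 to change before C7-C2, with the second bond expected to let go only as the new bond closes. It pictured two stages through one saddle point, because the first bond should be largely gone there and the second should still be intact. The forecaster also judged that bond making and bond breaking should be balanced at the saddle point, so that the transition state would be central.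

Two conventions are needed for following the path. For the energies, what follows is electronic energy at B3LYP-D3(BJ)/def2-SVP in the gas phase wherever nothing else is named, with each barrier counted from the minimum at the reactant end of the path. For the bonding, bond orders are Wiberg bond orders in the IAO basis and charges are IAO charges.

The place to look at the reactant end is the distance between the two end carbons, set beside the two bonds that tie them to the methylene pair: at 2% of the stretch of the path in which the bonds change the electronic energy at B3LYP-D3(BJ)/def2-SVP in the gas phase is 21.7 kcal/mol above the minimum at the reactant end of the path, with C8-C2 at 2.22 Å (bond order 0.08), C1-C8 at 1.52 Å (0.97), C7-C2 at 1.60 Å (0.96).

The next question is how high the path goes. At its top the calculation gives a barrier in electronic energy above the minimum at the reactant end of the path at B3LYP-D3(BJ)/def2-SVP in the gas phase that comes to 80.5 kcal/mol. A single-point evaluation on the same geometry yields a barrier in electronic energy above the minimum at the reactant end of the path at ωB97M-V/def2-TZVP//B3LYP-D3(BJ)/def2-SVP in the gas phase that comes to 84.5 kcal/mol. On the height of the barrier, the blind forecast of 80.0 kcal/mol for the barrier in electronic energy above the minimum at the reactant end of the path at B3LYP-D3(BJ)/def2-SVP in the gas phase lies 0.5 kcal/mol under the calculated value and counts as a hit.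

Where on the path does this top lie? The blind forecast that the transition state would be central holds: judged by how far the bond changes have come, the transition state is central.

The sequence of the bond changes comes next. For the new bond and the bond at the aldehyde end the computed path is explicit: along the path C1-C8 lags behind C8-C2. As to the two breaking bonds, the blind forecast that C1-C8 would change before C7-C2 along the path stays open: the calculation does not settle it. Concerning the number of stages, the forecast that the path would run in two stages does not hold: along the path the bonds change in one stage.

What remains is the product end, where the thing to inspect is how the two-carbon fragment stands relative to the newly joined end carbons: at 96% of the stretch of the path in which the bonds change the electronic energy at B3LYP-D3(BJ)/def2-SVP in the gas phase is 43.7 kcal/mol above the minimum at the reactant end of the path, with C8-C2 at 1.50 Å (bond order 0.98), C1-C8 at 2.31 Å (0.09), C7-C2 at 2.44 Å (0.05).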